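First glance at the drawing: `CC(C)[O-:7].C[CH:8](C)[S+:4](C)C>>CC(C)[O:7][CH:8](C)C.C[S:4]C`. The forecaster thought at once of two ions of opposite charge combining into two neutral molecules. The step drawn here, read from left to right, is a bimolecular nucleophilic substitution at an onium salt by an anion. Partner A is `CC(C)[O-:7]`, which bears O7, and partner B is `C[CH:8](C)[S+:4](C)C`, which bears S4 and C8. C8 carries two methyl groups besides S4, and the carbon next to O7 carries two methyl groups as well.

The forecaster reasoned that these branched carbons on both sides should raise the barrier. It argued that a strongly basic oxygen anion should work against this, and that a sulfur leaving in a stable neutral molecule should do the same. The forecaster judged the balance and settled on a figure for the barrier above the complex of the two ions. The forecaster reasoned that a step from ions to neutral molecules should release a great deal of energy. It concluded that the transition state should look like the reactants and so be early. The forecaster expected C8-S4 to be stretched moderately at that point. It expected O7-C8 to be still long with the oxygen approaching and far from its final bonded distance. It guessed a figure for each of the two.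

Now to the computed path. The path runs in one stage, and the saddle point carries a single imaginary frequency of 403i cm-1. Both changing bonds appear in that motion. O7-C8 makes up 53% of the stretching of the two forming and breaking bonds in the imaginary mode, and C8-S4 makes up 47% of the stretching of the two forming and breaking bonds in the imaginary mode.

Start with the carbon-sulfur bond, the one that breaks. The calculation begins with C8-S4 measuring 1.86 Å at the reactant end of the path. Next comes C8-S4 measuring 2.35 Å at the transition state. The forecast of 2.25 Å for C8-S4 proved 0.10 Å too short, which counts as a hit.

On the oxygen side, the optimised structure has O7-C8 measuring 2.40 Å. The forecast of 2.15 Å for O7-C8 proved 0.25 Å too short. The product ether has O7-C8 measuring 1.44 Å at the product end of the path.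

Lengths give only part of the answer to how far the reaction has gone, and the electrons give the rest. By bond order is meant the Wiberg bond order in the IAO basis, by charge the IAO charge, at B3LYP-D3(BJ)/ma-def2-SVP (with p functions on hydrogen). The saddle point has an O7-C8 bond order of 0.22 at the transition state and a C8-S4 bond order of 0.48. Set against the finished bonds, O7-C8 has covered 21% of the way to its product bond order, and C8-S4 has covered 48% of the way to its product bond order. The two forming and breaking bonds have made 34% of their change in bond order on average. C8-S4 is further along than O7-C8 at the transition state. The blind forecast that the transition state would be early holds: the saddle point is early.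

What about the charge that passes between the two molecules? Partner A has given up 0.22 e of charge at the transition state, and partner B has taken up 0.22 e of charge at the transition state. The three reacting atoms begin with -0.92 e on O7 at the reactant end of the path, -0.17 e on C8 and 0.71 e on S4. They move on to -0.85 e on O7 at the transition state, 0.07 e on C8 and 0.35 e on S4.

That brings us to the energy, the part a chemist planning the step cares about. The level is B3LYP-D3(BJ)/def2-TZVP//B3LYP-D3(BJ)/ma-def2-SVP (with p functions on hydrogen) in a conductor-like polarizable continuum model of acetonitrile, the energies are given in electronic energy and a barrier is counted from the complex of the two partners, unless something else is named; the geometries were optimised in that medium too. The orbitals on offer come to the HOMO of partner A at -4.9 eV at B3LYP-D3(BJ)/ma-def2-SVP (with p functions on hydrogen) and the LUMO of partner B at -0.4 eV at B3LYP-D3(BJ)/ma-def2-SVP (with p functions on hydrogen). The gap from the HOMO of partner B to the LUMO of partner A at B3LYP-D3(BJ)/ma-def2-SVP (with p functions on hydrogen), 9.7 eV, is larger than the gap from the HOMO of partner A to the LUMO of partner B at B3LYP-D3(BJ)/ma-def2-SVP (with p functions on hydrogen), 4.5 eV.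

Next, the price of getting each molecule into its saddle-point shape. The electronic distortion energy of partner B at B3LYP-D3(BJ)/ma-def2-SVP (with p functions on hydrogen) in a conductor-like polarizable continuum model of acetonitrile, 16.8 kcal/mol, is larger than that of partner A, 0.1 kcal/mol. Set against that is an electronic interaction energy of -8.3 kcal/mol between the two distorted partners at the transition state at B3LYP-D3(BJ)/ma-def2-SVP (with p functions on hydrogen) in a conductor-like polarizable continuum model of acetonitrile. The 0.1 kcal/mol of electronic energy to distort partner A, the 16.8 kcal/mol of electronic energy to distort partner B and the electronic interaction energy of -8.3 kcal/mol between them add up to the barrier of 8.6 kcal/mol in electronic energy above the separated molecules at B3LYP-D3(BJ)/ma-def2-SVP (with p functions on hydrogen) in a conductor-like polarizable continuum model of acetonitrile.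

For the step as drawn, the calculation has a -35.6 kcal/mol reaction energy at B3LYP-D3(BJ)/def2-TZVP//B3LYP-D3(BJ)/ma-def2-SVP (with p functions on hydrogen) in a conductor-like polarizable continuum model of acetonitrile, in electronic energy, between the minima at the two ends of the path.

That leaves the climb from the two partners sitting side by side. The calculation returns an 18.1 kcal/mol barrier at B3LYP-D3(BJ)/def2-TZVP//B3LYP-D3(BJ)/ma-def2-SVP (with p functions on hydrogen) in a conductor-like polarizable continuum model of acetonitrile, in electronic energy, above the complex of the two partners. The blind forecast of 14.0 kcal/mol for the barrier in electronic energy above the complex of the two partners at B3LYP-D3(BJ)/def2-TZVP//B3LYP-D3(BJ)/ma-def2-SVP (with p functions on hydrogen) in a conductor-like polarizable continuum model of acetonitrile proved 4.1 kcal/mol too low.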